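Start with what sits where. In `[CH2:9]=[CH:7][C:6](=[CH2:8])C(F)(F)F` the trifluoromethyl group stands on C6, next to the methylene end C8, and the other end, C9, hangs on C7, which carries a hydrogen. In `[CH2:2]=[C:4](Br)C(=O)OC` C4 bears a bromine and the ester group, and its neighbour C2 is a bare methylene end. The whole change is `FC(F)(F)[C:6]([CH:7]=[CH2:9])=[CH2:8].COC(=O)[C:4](Br)=[CH2:2]>>COC(=O)[C@:4]1(Br)[CH2:8][C:6](C(F)(F)F)=[CH:7][CH2:9][CH2:2]1`. The step drawn here, read from left to right, is a Diels-Alder reaction. C9-C2 and C8-C4 are the new bonds, and the product holds a six-membered ring. C7-C6 gains double-bond character, while C9-C7, C6-C8 and C2-C4 each drop to a single bond. The path studied is the endo one, with the ester carbonyl group s-cis to the C2-C4 double bond.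

The forecaster reasoned that the trifluoromethyl group would make the diene electron-poor. It reasoned that the ester group and the bromine would make the dienophile electron-poor as well. The forecaster expected a weakened pairing of the two partners and a barrier above that of a simple diene with an acrylate. The bromine on C4 should also get in the way of the bond to C8. The forecaster reasoned that two pi bonds would become two sigma bonds, and it expected the reaction to run downhill. The forecaster judged that the carbon carrying bromine and the ester would take some of that energy back.

Now for the numbers: the level is ωB97M-V/def2-TZVP//B3LYP-D3(BJ)/def2-SVP in the gas phase and the energies are given in electronic energy, unless something else is named; a barrier is counted from the separated molecules. The climb comes out as a barrier in electronic energy above the separated molecules at ωB97M-V/def2-TZVP//B3LYP-D3(BJ)/def2-SVP in the gas phase that comes to 14.7 kcal/mol. The blind forecast of 22.0 kcal/mol for the barrier in electronic energy above the separated molecules at ωB97M-V/def2-TZVP//B3LYP-D3(BJ)/def2-SVP in the gas phase was 7.3 kcal/mol too high.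

A chemist might also start the count at the complex of the two partners, the minimum at the reactant end of the path. From there the calculation has a barrier in electronic energy above the complex of the two partners at ωB97M-V/def2-TZVP//B3LYP-D3(BJ)/def2-SVP in the gas phase that comes to 19.4 kcal/mol. Counted from the complex of the two partners the barrier in electronic energy at B3LYP-D3(BJ)/def2-SVP in the gas phase is 7.0 kcal/mol higher than counted from the separated molecules. Keep basis-set superposition in mind: with a double-zeta basis, partners that sit close use each other's basis functions, so the complex and the saddle point both come out a few kcal/mol too low relative to the separated molecules.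

Next, keep the structures and change the method. Keeping the structures of the saddle point and of the minima on both sides as B3LYP-D3(BJ)/def2-SVP gave them, the barrier in electronic energy above the separated molecules in the gas phase is 7.0 kcal/mol at B3LYP-D3(BJ)/def2-SVP, 6.9 kcal/mol at B3LYP-D3(BJ)/6-31G(d), 10.4 kcal/mol at M06-2X/6-31G(d), 5.5 kcal/mol at PBE0-D3(BJ)/def2-SVP and 14.7 kcal/mol at ωB97M-V/def2-TZVP. Set against the method that made the geometries, in electronic energy in the gas phase, the change from B3LYP-D3(BJ)/def2-SVP to M06-2X/6-31G(d)//B3LYP-D3(BJ)/def2-SVP raises the barrier, counted from the separated molecules, by 3.4 kcal/mol. The next comparison is this one: in electronic energy in the gas phase, the change from B3LYP-D3(BJ)/def2-SVP to PBE0-D3(BJ)/def2-SVP//B3LYP-D3(BJ)/def2-SVP lowers the barrier, counted from the separated molecules, by 1.5 kcal/mol. Last among the methods, in electronic energy in the gas phase, the change from B3LYP-D3(BJ)/def2-SVP to B3LYP-D3(BJ)/6-31G(d)//B3LYP-D3(BJ)/def2-SVP moves the barrier, counted from the separated molecules, by 0.1 kcal/mol, which counts as about the same.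

Solvent comes after that. Acetonitrile first: going from the gas phase to a conductor-like polarizable continuum model of acetonitrile at B3LYP-D3(BJ)/def2-SVP, in electronic energy, moves the barrier, counted from the separated molecules, by 0.0 kcal/mol, which counts as about the same, and going from the gas phase to the SMD (solvation model based on density) continuum model of acetonitrile at B3LYP-D3(BJ)/def2-SVP, in electronic energy, moves the barrier, counted from the separated molecules, by 0.7 kcal/mol, which counts as about the same. Toluene next: going from the gas phase to a conductor-like polarizable continuum model of toluene at B3LYP-D3(BJ)/def2-SVP, in electronic energy, moves the barrier, counted from the separated molecules, by 0.1 kcal/mol, which counts as about the same, and going from the gas phase to the SMD (solvation model based on density) continuum model of toluene at B3LYP-D3(BJ)/def2-SVP, in electronic energy, moves the barrier, counted from the separated molecules, by 0.0 kcal/mol, which counts as about the same.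

That leaves where the step leads. The path ends with a -48.9 kcal/mol reaction energy in electronic energy between the minima at the two ends of the path at ωB97M-V/def2-TZVP//B3LYP-D3(BJ)/def2-SVP in the gas phase. The free partners and product show a -53.6 kcal/mol reaction energy in electronic energy between the separate, relaxed molecules of the two sides at ωB97M-V/def2-TZVP//B3LYP-D3(BJ)/def2-SVP in the gas phase. The geometry method has a -46.5 kcal/mol reaction energy in electronic energy between the minima at the two ends of the path at B3LYP-D3(BJ)/def2-SVP in the gas phase. The blind forecast of -34.0 kcal/mol for the reaction energy in electronic energy between the separate, relaxed molecules of the two sides at ωB97M-V/def2-TZVP//B3LYP-D3(BJ)/def2-SVP in the gas phase was 19.6 kcal/mol too high.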